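`C[N:4]=[N+:7]=[N-:9].CCOC(=O)C[C:5]#[CH:8]>>CCOC(=O)C[c:5]1[n:4](C)[n:7][n:9][cH:8]1`

`C=C[N:4]=[N+:7]=[N-:9].CCOC(=O)C[C:5]#[CH:8]>>C=C[n:4]1[n:7][n:9][cH:8][c:5]1CC(=O)OCC`

Taken from left to right as drawn, the one reaction is a 1,3-dipolar cycloaddition of an azide to an alkyne and so is the other.

One change separates the two drawings: the methyl member carries a methyl group on N4, and the vinyl member carries a vinyl group there. In each member the left-hand side holds two molecules. One is an azide, the chain N4, N7, N9, with a positive formal charge on N7 and a negative one on N9. The other is an alkyne with a C5-C8 triple bond: C8 is the terminal carbon with its hydrogen, and C5 carries the methylene of the ethyl ester side chain. The right-hand side holds one molecule, a five-membered ring of N4, N7, N9, C8 and C5, with no formal charges. The right-hand side has two bonds that the left-hand side lacks: N4-C5 forms and N9-C8 forms. The C5-C8 triple bond and the N4-N7 double bond of the left-hand side are gone as such, and each of these atom pairs stays joined by a ring bond. On both sides the changed group sits directly on N4, one of the atoms whose bonds change: at the end of the azide chain on the left, on a ring nitrogen on the right. In the vinyl member it is attached through its carbon bearing one hydrogen, and its carbon-carbon double bond stands one atom away from N4.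

Reactants and products keep the structures optimised at B3LYP-D3(BJ)/def2-SVP, where their harmonic frequencies are computed as well; both reaction energies are defined alike: the difference between the separate, relaxed molecules of the two sides, with the left-hand side subtracted; only the kind of energy changes; level and medium stay B3LYP-D3(BJ)/def2-SVP and the gas phase; a difference of 1.0 kcal/mol or less is too close to call; above that, the lower reaction energy is the more negative or less positive one; the conditions behind a free energy are an ideal gas at 1 atm for each molecule, and 298.15 K; where two molecules become one, the free motion of two is traded for vibration in one, and the entropy so lost puts the reaction energy in free energy above the electronic one.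

In electronic energy, -78.0 kcal/mol is computed as the reaction energy of the methyl member, -74.0 kcal/mol as that of the vinyl member, so that the methyl member lies 4.0 kcal/mol lower.

The reaction energies in free energy are -58.8 kcal/mol (the methyl member) and -55.1 kcal/mol (the vinyl member): the methyl member is lower in reaction energy by 3.7 kcal/mol.

Run the vinyl member's reaction forwards and the methyl member's backwards, on paper: the energy of that exchange is the vinyl member's reaction energy less the methyl member's.

Between electronic energy and free energy the shifts in reaction energy are +19.2 kcal/mol for the methyl member, +18.9 kcal/mol for the vinyl member; with its sign, the difference is +4.0 kcal/mol before and +3.7 kcal/mol after the change, 0.3 kcal/mol apart.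

In this class, where 420 pairs of 327 reactions are counted, a reaction energy shifts by 18.2 kcal/mol in the median, a difference by 0.4 kcal/mol (sizes only); eight in ten differences change by 0.8 kcal/mol at most; a lower member is named in electronic energy in 264 pairs; in free energy that member stays lower in 225, gives way in none, and the call is too close in 39; this pair is part of that count.

Given a further pair from this class, the difference in free energy can be put equal to the one in electronic energy, a rule that is off by 0.8 kcal/mol or less eight times out of ten; the lower member stays the lower in 225 of 264 pairs that can be ranked; the 0.4 kcal/mol of a difference compares with 18.2 kcal/mol for a reaction energy on its own: at least double; whether the harmonic treatment is right in itself, these counts do not say.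

Held against that rule, this pair's difference changes by 0.3 kcal/mol, within the rule's 0.8 kcal/mol; and the methyl member keeps the lower reaction energy from electronic energy to free energy.

How often such an estimate holds was counted on some computed cases of the class; for further cases it may hold less often.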